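Question: how far does the computed barrier of the cycloaddition of `C=C/C=C/C` to `O=C/C=C/C(F)(F)F` differ from one level of theory to another?

Answer. Start with the structures as drawn. In the diene `C/[CH:7]=[CH:6]/[CH:4]=[CH2:1]` the chain runs C1, C4, C6, C7; C1 is an unsubstituted methylene end and C7 carries a methyl group. In the second molecule, `O=C/[CH:5]=[CH:3]/C(F)(F)F`, the double bond lies between C3 and C5; C3 carries the trifluoromethyl group and C5 the aldehyde group. The product `C[C@@H:7]1[CH:6]=[CH:4][CH2:1][C@@H:3](C(F)(F)F)[C@@H:5]1C=O` is a cyclohexene. To reach it, two bonds form: C1-C3 is a new bond, and C7-C5 is a new bond. C1-C4 drops to a single bond, C6-C7 drops to a single bond, C3-C5 drops to a single bond, and C4-C6 rises to a double bond. The methylene end thus joins the carbon with the trifluoromethyl group, and the methyl-bearing end joins the carbon with the aldehyde group. At the saddle point the reacting atoms form a ring of six atoms; the approach is endo and the diene is s-cis.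

The saddle point and the minima on both sides were optimised at B3LYP-D3(BJ)/def2-SVP; every other level is a single point on those geometries. On the convention, what follows is electronic energy at B3LYP-D3(BJ)/def2-SVP in the gas phase wherever nothing else is named, with each barrier counted from the separated molecules.

What does each change of level do to the barrier? Which way does each shift go, and by how much? Staying with the same family of levels, going from B3LYP-D3(BJ)/def2-SVP to B3LYP/6-31G(d)//B3LYP-D3(BJ)/def2-SVP, in electronic energy in the gas phase, raises the barrier, counted from the separated molecules, by 11.2 kcal/mol. Next, going from B3LYP-D3(BJ)/def2-SVP to B3LYP-D3(BJ)/def2-TZVP//B3LYP-D3(BJ)/def2-SVP, in electronic energy in the gas phase, raises the barrier, counted from the separated molecules, by 5.3 kcal/mol. Turning to another level, going from B3LYP-D3(BJ)/def2-SVP to M06-2X/6-311+G(d,p)//B3LYP-D3(BJ)/def2-SVP, in electronic energy in the gas phase, raises the barrier, counted from the separated molecules, by 4.1 kcal/mol. For the remaining pair, going from B3LYP-D3(BJ)/def2-SVP to ωB97X-D/def2-SVP//B3LYP-D3(BJ)/def2-SVP, in electronic energy in the gas phase, raises the barrier, counted from the separated molecules, by 4.0 kcal/mol. Finally, going from B3LYP-D3(BJ)/def2-SVP to ωB97X-D/def2-TZVP//B3LYP-D3(BJ)/def2-SVP, in electronic energy in the gas phase, raises the barrier, counted from the separated molecules, by 9.0 kcal/mol.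

How high, then, is the barrier at each of these levels? In the calculation, the barrier in electronic energy above the separated molecules in the gas phase, always with the saddle point and the minima on both sides as optimised at B3LYP-D3(BJ)/def2-SVP, comes to 4.9 kcal/mol at B3LYP-D3(BJ)/def2-SVP, 16.2 kcal/mol at B3LYP/6-31G(d), 10.2 kcal/mol at B3LYP-D3(BJ)/def2-TZVP, 9.1 kcal/mol at M06-2X/6-311+G(d,p), 8.9 kcal/mol at ωB97X-D/def2-SVP and 13.9 kcal/mol at ωB97X-D/def2-TZVP.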